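The labels on the reacting atoms name the bonds to be made and broken: `C[CH3:2].[H]/N=[C:3](/C)[N:6](C)O>>C[NH:6]O.[H]/N=[C:3](/C)[CH2:2]C`. The bonds that change in this step: a carbon-carbon bond forms, a hydrogen-nitrogen bond forms, a carbon-hydrogen bond breaks and a carbon-nitrogen bond breaks; the members of its class, steps that start from two molecules, drawn from a public data set and recomputed here, share this pattern. In the steps of one class the same bonds change and the same ones share an atom; the members have at most 10 non-hydrogen atoms. C3-C2 and N6-H2 are the two bonds to be made, and C2-H2 and N6-C3 are the two to be broken. The molecule `C[CH3:2]` is ethane, and C2 is one of its two methyl carbons: it carries H2, two further hydrogens and the other methyl group. Ethane holds only single bonds, so C2-H2 is a single bond as drawn. The second molecule, `[H]/N=[C:3](/C)[N:6](C)O`, holds the remaining reacting atoms, C3 and N6, joined to each other by a single bond. C3 also bears a methyl group and is double-bonded to a nitrogen that carries one hydrogen. N6 also bears a methyl group and a hydroxyl group. Neither molecule carries a formal charge. At the saddle point the reacting atoms C3, C2, H2 and N6 form a ring of four atoms. The new C3-C2 bond gives C3 an ethyl group in the imine `[H]/N=[C:3](/C)[CH2:2]C`, and the new N6-H2 bond leaves N6 with its methyl group, its hydroxyl group and the former H2 in `CNO`. Counted from the separated molecules: electronic energies, gas phase, geometries from B3LYP-D3(BJ)/def2-SVP throughout. At B3LYP-D3(BJ)/def2-SVP this step's barrier is 80.3 kcal/mol, at ωB97M-V/def2-TZVP 85.3 kcal/mol: a move by +5.0 kcal/mol. Its class, 130 steps computed alike, has a median of +4.6 kcal/mol for that change, with eight of ten from +3.1 kcal/mol to +6.4 kcal/mol: this step lies inside that span. For a next step computed alike expect the barrier at ωB97M-V/def2-TZVP within 1.8 kcal/mol of its barrier at B3LYP-D3(BJ)/def2-SVP plus the class's median: in the class itself that held for eight of ten or more of the steps. Left as it stands, this step's 80.3 kcal/mol at B3LYP-D3(BJ)/def2-SVP lies 5.0 kcal/mol from its barrier at ωB97M-V/def2-TZVP; adding the median gives 84.9 kcal/mol and leaves 0.4 kcal/mol: within the allowance. This step is itself among the 130 steps counted.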